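Study note, for later, on this step: `[CH:1]#[N+:3][CH2-:8].C[Se][CH:2]=[CH2:5]>>C[Se][C@H:2]1[CH:1]=[N:3][CH2:8][CH2:5]1`.

The forecaster's first thought on seeing these structures was that C8, the methylene end of the dipole, would carry the negative charge and act as its nucleophilic end, though that last part is probably mistaken, as the nucleophilic end of such a dipole is usually the nitrile carbon, C1. The step drawn here, read from left to right, is a 1,3-dipolar cycloaddition of a nitrile ylide to an alkene. Partner A is `[CH:1]#[N+:3][CH2-:8]`, which bears C1, N3 and C8, and partner B is `[CH2:5]=[CH:2][Se]C`, which bears C2 and C5. Two bonds form, C1-C2 and C8-C5, and C2-C5 drops to a single bond. The methylseleno group stands on C2 on both sides of the arrow. The product is a five-membered ring with a carbon-nitrogen double bond.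

Back to the forecast. From its probably mistaken view of C8, the forecaster reasoned that C1 would be the electrophilic end of partner A. It reasoned that the methylseleno group of partner B would donate into the double bond and leave C5 electron-rich. It argued that selenium should be able to carry positive character at C2. It pictured C8 attacking C5, with selenium soothing that charge until C1 closes on C2, but this was a mistake, as attack by a nucleophile on C5 would build negative charge at C2, not positive. The forecaster judged the dipole to be bent and strongly polarized, and it judged the alkene to be polarized in the complementary way, a mistake given its own assignments, which pair two electron-rich ends, C8 and C5. On the forecaster's reasoning C8-C5 should be the shorter of the two forming bonds at the transition state, and C1-C2 should be the longer.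

On the barrier, the forecaster reasoned that dipoles of this kind would be among the most reactive, which should keep the electronic part down. Loss of translational and rotational entropy on bringing two molecules together should then raise the free energy barrier. The forecaster thought an electron-rich alkene would be a poorer match for a nucleophilic dipole than an acceptor alkene. On position along the path, the forecaster reasoned that two new sigma bonds would make the step strongly exergonic, so the transition state should come early.

Now the calculation. The saddle point has a single imaginary frequency of 373i cm-1, and the path has a single stage.

What about the bond from C1 to C2? The optimised structure has a C1-C2 distance of 2.44 Å at the transition state. The forecast of 2.55 Å for C1-C2 turned out 0.11 Å too long, which counts as a hit. At the methylene end the same structure shows a C8-C5 distance of 2.43 Å. The forecast of 2.20 Å for C8-C5 turned out 0.23 Å too short. For scale, the path ends with a C1-C2 distance of 1.51 Å at the product end of the path and a C8-C5 distance of 1.54 Å.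

How high is the climb? Energies are given in free energy (harmonic, 1 M) at ωB97M-V/def2-TZVP//B3LYP-D3(BJ)/def2-SVP in the gas phase and a barrier is counted from the separated molecules, unless something else is named. Electronic energy alone comes to a 4.6 kcal/mol barrier in electronic energy above the separated molecules at B3LYP-D3(BJ)/def2-SVP in the gas phase. The figure to judge is a 17.3 kcal/mol barrier in free energy (harmonic, 1 M) above the separated molecules at ωB97M-V/def2-TZVP//B3LYP-D3(BJ)/def2-SVP in the gas phase. The blind forecast of 19.0 kcal/mol for the barrier in free energy (harmonic, 1 M) above the separated molecules at ωB97M-V/def2-TZVP//B3LYP-D3(BJ)/def2-SVP in the gas phase turned out 1.7 kcal/mol too high, which counts as a hit. For the whole step the calculation has a reaction energy that comes to -59.9 kcal/mol in free energy (harmonic, 1 M) between the separate, relaxed molecules of the two sides at ωB97M-V/def2-TZVP//B3LYP-D3(BJ)/def2-SVP in the gas phase.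

What is paid and what comes back at the saddle point? The electronic distortion energy of partner B at B3LYP-D3(BJ)/def2-SVP in the gas phase, 6.7 kcal/mol, is smaller than that of partner A, 10.8 kcal/mol. Against that cost stands an electronic interaction energy of -13.0 kcal/mol between the two distorted partners at the transition state at B3LYP-D3(BJ)/def2-SVP in the gas phase. On the orbital side, the gap from the HOMO of partner A to the LUMO of partner B at B3LYP-D3(BJ)/def2-SVP, 6.0 eV, is larger than the gap from the HOMO of partner B to the LUMO of partner A at B3LYP-D3(BJ)/def2-SVP, 5.3 eV.

Last question: how far have the bonds come? Charges are IAO charges and bond orders are Wiberg bond orders in the IAO basis, at B3LYP-D3(BJ)/def2-SVP. The forming bonds stand at a C1-C2 bond order of 0.23 at the transition state and a C8-C5 bond order of 0.26. Within the two partners the calculation has a C2-C5 bond order of 1.70 and an N3-C8 bond order of 1.45. C8-C5 and C1-C2 are about equally far along at the transition state. The two forming bonds have made 25% of their change in bond order on average at the transition state. The blind forecast that the transition state would be early holds: this is an early transition state.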